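The bonds to be made and broken are named by the step `CS[C:3](=[S:9])[O:4][CH2:2][CH2:8]CC#N>>CS[C:3]([SH:9])=[O:4].N#CC[CH:8]=[CH2:2]`: H8-S9 forms, while H8-C8 and C2-O4 break. The step drawn here, read from left to right, is a Chugaev elimination.

The reactant `CS[C:3](=[S:9])[O:4][CH2:2][CH2:8]CC#N` is a dithiocarbonate ester. Its central carbon, C3, carries three groups: a methylthio group, the doubly bonded sulfur S9 and the singly bonded oxygen O4. From O4 a carbon chain runs outward. O4 is joined to the methylene carbon C2, C2 is joined to C8, and C8 carries a cyanomethyl group, which ends in the cyano group. C8 is a methylene carbon as well. Of its two hydrogens, H8 is the one that passes to S9, and the other remains on C8. Both hydrogens on C2 remain there. No bond of the methylthio group or of the cyano group changes. The hydrogen transfer takes place within the one molecule, and the thiocarbonyl sulfur S9 is the atom that receives H8. At the saddle point the reacting atoms C2, C8, H8, S9, C3 and O4 form a ring of six atoms.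

The step splits one molecule into two. On one side stands `CS[C:3](=[O:4])[SH:9]`: O4-C3 rises to a double bond, C3-S9 drops to a single bond, and S9 now bears the former H8. On the other side stands `[CH2:2]=[CH:8]CC#N`, allyl cyanide: C8-C2 rises to a double bond, with C2 as a methylene end and C8 bearing the cyanomethyl group.

Both barriers are electronic energies in the gas phase, counted from the reactant at its lowest located minimum, on geometries from B3LYP-D3(BJ)/def2-SVP. The barrier of this step: 47.8 kcal/mol at M06-2X/def2-TZVP; 46.1 kcal/mol at ωB97M-V/def2-TZVP; the move, -1.7 kcal/mol. The 73 steps of its class computed alike show -1.6 kcal/mol in the median for that change, eight of ten between -2.0 kcal/mol and -1.1 kcal/mol: this step lies inside that span. A next step of this class computed alike: its barrier at M06-2X/def2-TZVP plus the class's median, give or take 0.5 kcal/mol, is what to expect at ωB97M-V/def2-TZVP: it held in eight of ten or more of these steps. For this step too the sum came within the allowance: 46.2 kcal/mol, 0.1 kcal/mol from its barrier at ωB97M-V/def2-TZVP; taken as it is, the barrier at M06-2X/def2-TZVP misses that at ωB97M-V/def2-TZVP by 1.7 kcal/mol; this step is itself among the 73 steps counted.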